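`C=[CH:9]/[N:5]=[CH:2]\C`

Note to self, reading the drawing: C2 carries a methyl group, C9 a terminal methylene, and both flank N5 in `C=[CH:9]/[N:5]=[CH:2]\C>>C=[C-:9]/[NH+:5]=[CH:2]\C`. The steps classed with this one are steps that start from one molecule, taken from two public data sets and computed anew; they share one pattern of bonds with it: a hydrogen-nitrogen bond forms and a carbon-hydrogen bond breaks. Membership goes by the changing bonds and by which of them share an atom, not by what else the molecule bears; the largest member has 9 non-hydrogen atoms.

The reactant is an open chain of five heavy atoms with the nitrogen N5 in its middle. N5 is double-bonded to C2, which also carries one hydrogen, an imine linkage. N5 has a single bond to C9, which carries H9 and is double-bonded to the terminal methylene, a vinyl group on nitrogen. N5 bears no hydrogen and no formal charge in the reactant. H9 sits on C9, and C9 and N5 are directly bonded, so the hydrogen's old and new partners are neighbours. The N5-H9 bond forms and the C9-H9 bond breaks in the same step. The product is drawn with charges: N5 now bears the former H9 and a formal positive charge, and C9 now bears the methylene, N5 and a formal negative charge.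

B3LYP-D3(BJ)/def2-SVP, gas phase, for energies, geometries and harmonic frequencies alike; in this class one molecule passes through the saddle point, and both barriers count from the minimum at the reactant end of the path. The zero-point energy is the vibrational energy left at absolute zero; the saddle point's share less the starting point's is added to the electronic barrier. The electronic barrier of this step, 78.6 kcal/mol, becomes 74.4 kcal/mol with zero-point energy: the correction amounts to -4.2 kcal/mol. Over 197 counted steps of the class: a median correction of -3.7 kcal/mol, -4.3 kcal/mol to -3.2 kcal/mol for four in five; this step's correction lies inside that range. For a further step of the class: its electronic barrier less 3.7 kcal/mol, margin 0.6 kcal/mol: enough in at least four of five counted steps. Here: 74.9 kcal/mol with the median correction, 74.4 kcal/mol by the calculation: 0.5 kcal/mol apart, inside the margin.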